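Let us start with what the forecaster had on the desk. It could see the structures, the bonds that change, the level, the medium and what was asked, and it could see no number of the calculation. You get the same drawing now: `CS[C:2](=[S:9])[O:4][C:6]1([CH:7](F)F)CCCCC1>>CS[C:2]([SH:9])=[O:4].F[C:7](F)=[C:6]1CCCCC1`

The step drawn here, read from left to right, is a Chugaev elimination.

Read the left side with me. C6 is a member of a six-membered carbon ring, and it also carries O4 and C7. C7 carries two fluorines and H7. O4 is joined to C2, which carries the methylthio group and is doubly bonded to S9. What has to happen? H7-S9 forms, while H7-C7 and C6-O4 break. In the drawn products, C7-C6 rises to a double bond, O4-C2 rises to a double bond and C2-S9 drops to a single bond. Trace S9, C2, O4, C6, C7 and H7, and you have the ring of six atoms that the reacting atoms form at the transition state.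

What would you say from that alone? The forecaster reasoned that the fully substituted C6 would ease the break of C6-O4. It expected that cleavage to run ahead of the hydrogen transfer. The forecaster argued that the fluorines on C7 would make H7 more acidic and would also strengthen its bond to carbon. It judged that fluorine would tolerate the planar carbon of the product poorly, and it expected this to push the barrier up. The forecaster concluded that this cost would roughly cancel the help from C6. For the saddle point, the forecaster pictured H7 roughly midway between C7 and S9. It expected H7-C7 to be stretched past its normal length yet unbroken, and it expected H7-S9 to be still long next to a formed bond. The forecaster concluded that the transition state would be central overall.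

Now to the energies. Unless the sentence names something else, read every energy as electronic energy at ωB97X-D/def2-TZVP on geometries from B3LYP-D3(BJ)/def2-SVP in the gas phase and every barrier as measured from the reactant at its lowest located minimum. Begin with the two ends of the step: the calculation arrives at a reaction energy that comes to 8.6 kcal/mol between the separate, relaxed molecules of the two sides, in electronic energy at ωB97X-D/def2-TZVP//B3LYP-D3(BJ)/def2-SVP in the gas phase. How high is the pass between them? The climb comes to a barrier of 43.6 kcal/mol above the reactant at its lowest located minimum, in electronic energy at ωB97X-D/def2-TZVP//B3LYP-D3(BJ)/def2-SVP in the gas phase. The blind forecast of 36.0 kcal/mol for the barrier in electronic energy above the reactant at its lowest located minimum at ωB97X-D/def2-TZVP//B3LYP-D3(BJ)/def2-SVP in the gas phase came out 7.6 kcal/mol too low.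

What does the structure at the top look like? The optimised saddle point has a single imaginary frequency of 271i cm-1. Which bonds stretch in that mode? H7-S9 makes up 44% of the stretching of the three forming and breaking bonds in the imaginary mode, and H7-C7 makes up 32% of the stretching of the three forming and breaking bonds in the imaginary mode. C6-O4 makes up 24% of the stretching of the three forming and breaking bonds in the imaginary mode.

Take the carbon that gives up its hydrogen. You start from H7-C7 at 1.10 Å at the reactant end of the path and arrive at H7-C7 at 1.23 Å at the transition state. The forecast of 1.35 Å for H7-C7 came out 0.12 Å too long.

Now look at the sulfur side. The computed structures show H7-S9 at 1.35 Å at the product end of the path and H7-S9 at 1.81 Å at the transition state. The forecast of 1.68 Å for H7-S9 came out 0.13 Å too short.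

And the bond to oxygen? In the calculation you go from C6-O4 at 1.46 Å at the reactant end of the path to C6-O4 at 2.31 Å at the transition state.

How far has each bond come? For that question you need one more definition. By bond order is meant the Wiberg bond order in the IAO basis, by charge the IAO charge, at B3LYP-D3(BJ)/def2-SVP. The saddle point carries a bond order of 0.17 for C6-O4 at the transition state, a bond order of 0.59 for H7-C7 and a bond order of 0.32 for H7-S9. Around the rest of the ring you find a bond order of 1.20 for C7-C6, a bond order of 1.58 for O4-C2 and a bond order of 1.25 for C2-S9. At the oxygen, the calculation has -0.30 e on O4 at the reactant end of the path and -0.46 e on O4 at the transition state. Put the three main bonds on a common scale. C6-O4 has covered 80% of the way to its product bond order, while H7-C7 has covered 35% of the way to its product bond order. H7-S9 has covered 32% of the way to its product bond order.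

What about the sequence along the path? The path has a single stage. Along the path C6-O4 changes before H7-C7, and along the path H7-C7 and H7-S9 change together. One figure remains for you to read. On average the three forming and breaking bonds stand at 49% of their change in bond order at the transition state. The blind forecast that the transition state would be central holds: this is a central transition state.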